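Drawn with its labelled atoms, the cyclopropyl reaction is `C[B:7](C)[O:1][C:4](C1CC1)=[CH2:2].[CH2:8]=[O:6]>>C[B:7](C)[O:6][CH2:8][CH2:2][C:4](C1CC1)=[O:1]`. The other member starts from `[CH2:2]=[C:4]([O:1][B:7](C)C)c1cccc(F)c1` and meets the same formaldehyde, `[CH2:8]=[O:6]`. In both, boron B7 carries two methyl groups and is bonded to O1, O1 sits on C4, and C4 is double-bonded to the methylene carbon C2. The one change is the group on C4: a cyclopropyl ring in one member and a 3-fluorophenyl ring in the other. C2-C8 forms, B7-O6 forms and O1-B7 breaks. None of these three bonds ends at C4. C2-C4 and C8-O6 each drop to a single bond and C4-O1 rises to a double bond. The varied group thus stands on an atom bonded to C2 and O1, inside the ring of six atoms C2, C4, O1, B7, O6 and C8, though it is not part of that ring.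

From these structures the forecaster reasoned that the 3-fluorophenyl ring would conjugate with the C2-C4 double bond and hold the reactant down. The forecaster expected this conjugation to be partly lost on the way to the transition state. It argued that the meta fluorine would pull further density away and that C2 would be a weaker nucleophile. The cyclopropyl group was expected to act as a net donor through its bent ring bonds, and C2 would then be a stronger nucleophile. The forecaster thought that this group would also stabilise the partial positive character developing at C4. The forecaster concluded that the cyclopropyl member would have the lower barrier and would lie below the other by a moderate margin.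

What follows is electronic energy at ωB97M-V/def2-TZVP on geometries from B3LYP-D3(BJ)/def2-SVP in the gas phase wherever nothing else is named, with each barrier counted from the separated molecules. On the direction of the effect, the blind forecast that the cyclopropyl member would have the lower barrier holds: the barrier in electronic energy above the separated molecules at ωB97M-V/def2-TZVP//B3LYP-D3(BJ)/def2-SVP in the gas phase for the cyclopropyl member, -1.0 kcal/mol, is lower than that for the 3-fluorophenyl member, 0.2 kcal/mol. The blind forecast of 2.0 kcal/mol for the gap by which the cyclopropyl member would lie below the other, both barriers taken in electronic energy above the separated molecules at ωB97M-V/def2-TZVP//B3LYP-D3(BJ)/def2-SVP in the gas phase, came out 0.8 kcal/mol too large, which counts as a hit. Taken as a difference between the members, the barrier in electronic energy above the separated molecules at ωB97M-V/def2-TZVP//B3LYP-D3(BJ)/def2-SVP in the gas phase of the cyclopropyl member lies 1.2 kcal/mol below that of the 3-fluorophenyl member.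

The transition states come next, and for them the bond orders are of Wiberg's kind, in the IAO basis, at B3LYP-D3(BJ)/def2-SVP. C2 is bonded to C4, and the new bond at C2 is C2-C8. The optimised structures show C2-C8 measuring 2.78 Å at the transition state of the cyclopropyl member and C2-C8 measuring 2.75 Å at the transition state of the 3-fluorophenyl member. Then comes the new bond at boron, where B7-O6 at the transition state of the cyclopropyl member, 1.76 Å, is longer than that bond at the transition state of the 3-fluorophenyl member, 1.72 Å. At boron itself, B7-O6 at the transition state of the 3-fluorophenyl member, 1.72 Å, is longer than O1-B7, 1.46 Å, while O1-B7 at the transition state of the cyclopropyl member, 1.46 Å, is shorter than B7-O6, 1.76 Å. B7-O6 is further along than C2-C8 at the transition state of the 3-fluorophenyl member, and at the transition state of the cyclopropyl member, C2-C8 is less advanced than B7-O6. For the breaking bond and the progress of the step, the two members are about the same in the O1-B7 distance, the mean share of their change in bond order that the three forming and breaking bonds have made and the synchronicity, all at the transition state. The transition state is early in both members.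

The products are `C[B:7](C)[O:6][CH2:8][CH2:2][C:4](=[O:1])C1CC1` and `C[B:7](C)[O:6][CH2:8][CH2:2][C:4](=[O:1])c1cccc(F)c1`, each a ketone at C4 with O6 now on boron. The reaction energy in electronic energy between the separate, relaxed molecules of the two sides at ωB97M-V/def2-TZVP//B3LYP-D3(BJ)/def2-SVP in the gas phase for the cyclopropyl member, -37.1 kcal/mol, is lower than that for the 3-fluorophenyl member, -34.7 kcal/mol. The barriers of the two members can also be read from the geometry calculations. The barrier in electronic energy above the separated molecules at B3LYP-D3(BJ)/def2-SVP in the gas phase for the 3-fluorophenyl member, -3.3 kcal/mol, and that for the cyclopropyl member, -4.2 kcal/mol, are about the same.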